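How high is the barrier of the step `N#Cc1ccc([N:7]=[N+:6]=[N-:3])cc1.CS(=O)(=O)/[CH:1]=[CH:9]/C>>CS(=O)(=O)[C@@H:1]1[N:3]=[N:6][N:7](c2ccc(C#N)cc2)[C@H:9]1C`, and how far does its value differ from level to level?

The ring of reacting atoms at the saddle point has five atoms: N7, N6, N3, C1 and C9. N7 is the azide nitrogen that carries the cyanophenyl ring, and N3 is the terminal nitrogen of the azide. C1 carries the sulfonyl group and C9 carries the methyl group. Two bonds form, N7-C9 and N3-C1. C9-C1 drops to a single bond, and N7-N6 drops to a single bond. As drawn, from left to right, this step is a 1,3-dipolar cycloaddition of an azide to an alkene.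

The saddle point and the minima on both sides were optimised at B3LYP-D3(BJ)/def2-SVP in gas phase, and every other level is a single point on those geometries. How high does the saddle point lie at the geometry's own level? What do the other levels give, and how far does each lie from that value?

Energies are given in electronic energy at B3LYP-D3(BJ)/def2-SVP in the gas phase and a barrier is counted from the separated molecules, unless something else is named. For the saddle point, the calculation finds a barrier of 10.6 kcal/mol above the separated molecules, in electronic energy at B3LYP-D3(BJ)/def2-SVP in the gas phase. The single points open with a barrier of 20.4 kcal/mol above the separated molecules, in electronic energy at B3LYP/6-31G(d)//B3LYP-D3(BJ)/def2-SVP in the gas phase. The same basis set with the dispersion term brings a barrier of 10.1 kcal/mol above the separated molecules, in electronic energy at B3LYP-D3(BJ)/6-31G(d)//B3LYP-D3(BJ)/def2-SVP in the gas phase. Another functional on that basis set brings a barrier of 15.0 kcal/mol above the separated molecules, in electronic energy at M06-2X/6-31G(d)//B3LYP-D3(BJ)/def2-SVP in the gas phase. That functional on the other basis set brings a barrier of 20.9 kcal/mol above the separated molecules, in electronic energy at M06-2X/def2-TZVP//B3LYP-D3(BJ)/def2-SVP in the gas phase. The final level, with a functional and a basis set of its own, brings a barrier of 16.8 kcal/mol above the separated molecules, in electronic energy at ωB97X-D/6-311+G(d,p)//B3LYP-D3(BJ)/def2-SVP in the gas phase.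

Now the two sides of the step, taken in the same order of levels. For the product against the reactants, the calculation arrives at a reaction energy that comes to -31.4 kcal/mol between the separate, relaxed molecules of the two sides, in electronic energy at B3LYP-D3(BJ)/def2-SVP in the gas phase. The first single point has a reaction energy that comes to -22.0 kcal/mol between the separate, relaxed molecules of the two sides, in electronic energy at B3LYP/6-31G(d)//B3LYP-D3(BJ)/def2-SVP in the gas phase. The second has a reaction energy that comes to -31.3 kcal/mol between the separate, relaxed molecules of the two sides, in electronic energy at B3LYP-D3(BJ)/6-31G(d)//B3LYP-D3(BJ)/def2-SVP in the gas phase. The third has a reaction energy that comes to -35.5 kcal/mol between the separate, relaxed molecules of the two sides, in electronic energy at M06-2X/6-31G(d)//B3LYP-D3(BJ)/def2-SVP in the gas phase. The fourth has a reaction energy that comes to -28.1 kcal/mol between the separate, relaxed molecules of the two sides, in electronic energy at M06-2X/def2-TZVP//B3LYP-D3(BJ)/def2-SVP in the gas phase. The fifth has a reaction energy that comes to -33.3 kcal/mol between the separate, relaxed molecules of the two sides, in electronic energy at ωB97X-D/6-311+G(d,p)//B3LYP-D3(BJ)/def2-SVP in the gas phase.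

What remains is the shift of each barrier, level by level. For the first single point, going from B3LYP-D3(BJ)/def2-SVP to B3LYP/6-31G(d)//B3LYP-D3(BJ)/def2-SVP, in electronic energy in the gas phase, raises the barrier, counted from the separated molecules, by 9.8 kcal/mol. For the second, going from B3LYP-D3(BJ)/def2-SVP to B3LYP-D3(BJ)/6-31G(d)//B3LYP-D3(BJ)/def2-SVP, in electronic energy in the gas phase, moves the barrier, counted from the separated molecules, by 0.5 kcal/mol: the two values count as about the same. For the third, going from B3LYP-D3(BJ)/def2-SVP to M06-2X/6-31G(d)//B3LYP-D3(BJ)/def2-SVP, in electronic energy in the gas phase, raises the barrier, counted from the separated molecules, by 4.4 kcal/mol. For the fourth, going from B3LYP-D3(BJ)/def2-SVP to M06-2X/def2-TZVP//B3LYP-D3(BJ)/def2-SVP, in electronic energy in the gas phase, raises the barrier, counted from the separated molecules, by 10.3 kcal/mol. For the fifth, going from B3LYP-D3(BJ)/def2-SVP to ωB97X-D/6-311+G(d,p)//B3LYP-D3(BJ)/def2-SVP, in electronic energy in the gas phase, raises the barrier, counted from the separated molecules, by 6.2 kcal/mol.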